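`C[N:8]=[N+:6]=[N-:9].Clc1cccc([C:5]#[CH:2])c1`

How much does the barrier of an azide-alkyne ring closure care about the group on N8?

Start with the methyl member, drawn with labels on the reacting atoms: `C[N:8]=[N+:6]=[N-:9].Clc1cccc([C:5]#[CH:2])c1>>C[n:8]1[n:6][n:9][c:5](-c2cccc(Cl)c2)[cH:2]1`. What does the drawing ask for? Two bonds form, N8-C2 and N9-C5. The nitrogens N8, N6 and N9 stay linked as a chain, and C2 and C5, drawn with a triple bond on the left of the arrow, stay linked to each other. The two new bonds join these two pieces into the ring of the product, `C[n:8]1[cH:2][c:5](-c2cccc(Cl)c2)[n:9][n:6]1`, and that ring holds five atoms as drawn. Which atom goes where? N8, the nitrogen with the group, ends up on C2, the carbon that carries hydrogen. N9, the nitrogen at the open end of the chain, ends up on C5, the carbon that carries the chlorophenyl ring. At the transition state the reacting atoms form a ring of five atoms, and this is the same in all four members.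

So what differs from member to member? The alkyne stays the same throughout: `C#Cc1cccc(Cl)c1`. The azide changes. Beside `C[N:8]=[N+:6]=[N-:9]` of the methyl member you have `COC[N:8]=[N+:6]=[N-:9]` of the methoxymethyl member, `C=CC[N:8]=[N+:6]=[N-:9]` of the allyl member and `CC[N:8]=[N+:6]=[N-:9]` of the ethyl member. In all four the varied group sits directly on N8, an atom that takes up one of the new bonds. N9 lies at the other end of the chain from it, with N6 between them.

How do you sort the four? Look at the atom attached to N8: it is a carbon every time. At the next atom they split. The methyl group stops at that carbon. The other three have a methylene on N8, and the next atom along is an oxygen in the methoxymethyl member, a carbon of a carbon-carbon double bond in the allyl member and a plain methyl carbon in the ethyl member.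

That leaves three things open. How high is the barrier in each member? Does the reaction energy shift from member to member? And how far have the two new bonds come at the top of the climb?

The setting, unless another is named: electronic energy, ωB97M-V/def2-TZVP//B3LYP-D3(BJ)/def2-SVP, the gas phase, with a barrier measured from the separated molecules.

How high, then? In rising order of the barrier in electronic energy above the separated molecules at ωB97M-V/def2-TZVP//B3LYP-D3(BJ)/def2-SVP in the gas phase: the ethyl member, 19.7 kcal/mol, and the allyl member, 19.8 kcal/mol, and the methoxymethyl member, 19.8 kcal/mol, and the methyl member, 20.1 kcal/mol, about the same. The calculation places all four inside a range of 0.4 kcal/mol between the lowest and the highest value of the barrier in electronic energy above the separated molecules at ωB97M-V/def2-TZVP//B3LYP-D3(BJ)/def2-SVP in the gas phase in the series. A second set of barriers brings a range of 0.7 kcal/mol between the lowest and the highest value of the barrier in electronic energy above the separated molecules at B3LYP-D3(BJ)/def2-SVP in the gas phase in the series.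

Now the reaction energy, one member at a time. Start from the reaction drawn above, which has a reaction energy of -76.5 kcal/mol in electronic energy between the separate, relaxed molecules of the two sides at ωB97M-V/def2-TZVP//B3LYP-D3(BJ)/def2-SVP in the gas phase for the methyl member. Next to it stands a reaction energy of -75.5 kcal/mol in electronic energy between the separate, relaxed molecules of the two sides at ωB97M-V/def2-TZVP//B3LYP-D3(BJ)/def2-SVP in the gas phase for the methoxymethyl member. The group with the double bond brings a reaction energy of -76.3 kcal/mol in electronic energy between the separate, relaxed molecules of the two sides at ωB97M-V/def2-TZVP//B3LYP-D3(BJ)/def2-SVP in the gas phase for the allyl member. The remaining member shows a reaction energy of -76.6 kcal/mol in electronic energy between the separate, relaxed molecules of the two sides at ωB97M-V/def2-TZVP//B3LYP-D3(BJ)/def2-SVP in the gas phase for the ethyl member.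

Let us go up to the saddle point itself. By bond order is meant the Wiberg bond order in the IAO basis, at B3LYP-D3(BJ)/def2-SVP. Where on the path does it stand? The transition state is early in all four members. How far is that in figures? The two forming bonds have made 21% of their change in bond order on average at the transition state of the methyl member, and the two forming bonds have made 22% of their change in bond order on average at the transition state of the methoxymethyl member. And the two remaining members? The two forming bonds have made 21% of their change in bond order on average at the transition state of the allyl member, and the two forming bonds have made 22% of their change in bond order on average at the transition state of the ethyl member.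

Now you can ask about each new bond on its own. Which of the two is the tighter contact? N8-C2 at the transition state of the methyl member, 2.14 Å, is shorter than N9-C5, 2.28 Å, and N8-C2 at the transition state of the methoxymethyl member, 2.14 Å, is shorter than N9-C5, 2.27 Å. N9-C5 at the transition state of the allyl member, 2.27 Å, is longer than N8-C2, 2.14 Å, and N9-C5 at the transition state of the ethyl member, 2.29 Å, is longer than N8-C2, 2.13 Å.

Does a tighter contact mean a bond has come further in bond order? At the transition state of the methyl member, N8-C2 and N9-C5 are about equally far along, and at the transition state of the methoxymethyl member, N8-C2 and N9-C5 are about equally far along. The same question for the other two has its answer here: N8-C2 and N9-C5 are about equally far along at the transition state of the allyl member, and at the transition state of the ethyl member, N8-C2 and N9-C5 are about equally far along.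

Can you put one number on that evenness? The saddle points have a synchronicity of 0.92 at the transition state of the methyl member and a synchronicity of 0.92 at the transition state of the methoxymethyl member. Beside these stand a synchronicity of 0.93 at the transition state of the allyl member and a synchronicity of 0.91 at the transition state of the ethyl member.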